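The question is which bonds change in the step `COC(OC)[C:2]1=[CH:6][C:7](=O)[CH2:4]1>>COC(OC)[C:2]([CH:6]=[C:7]=O)=[CH2:4]`, between which labelled atoms, and what the two structures carry at those atoms. On the left, in `COC(OC)[C:2]1=[CH:6][C:7](=O)[CH2:4]1`, a dimethoxymethyl group sits on C2, a carbonyl oxygen on C7, one hydrogen on C6 and two hydrogens on C4. The step drawn here, read from left to right, is an electrocyclic ring opening of a cyclobutenone to a vinylketene. The reactant is a ketone whose four ring atoms are all carbon, with one carbon-carbon double bond in the ring. Around that ring, C2 is doubly bonded to C6, C6 is singly bonded to C7, C7 to C4, and C4 closes back to C2. The product `[CH2:4]=[C:2]([CH:6]=[C:7]=O)C(OC)OC` has no ring: it is an open-chain ketene with a methylene end. C7-C4 breaks, and it is the one bond lost from the drawing. No bond joins a new pair of atoms. C7-C6 rises to a double bond, and C7 then stands between two double bonds, one to C6 and one to oxygen. C2-C4 rises to a double bond, and C4 becomes the methylene end. C6-C2 drops to a single bond.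

All energies are electronic energies in the gas phase; reaction energies are differences between the reactant and the product, each at its lowest located minimum; the two levels differ in how the energy is computed, not in the structures: the geometries are those of B3LYP-D3(BJ)/def2-SVP. The reaction energy of this step is -5.5 kcal/mol at M06-2X/def2-TZVP, -3.5 kcal/mol at ωB97M-V/def2-TZVP: the reaction energy shifts by +2.0 kcal/mol. Within the class, over 919 counted steps, the shift has its median at +2.5 kcal/mol; +2.0 kcal/mol to +3.1 kcal/mol holds eight of ten; this step, one of those counted, lies at the lower end of that span. For a further step in this class, add 2.5 kcal/mol to the value at M06-2X/def2-TZVP, and the result estimates that step's reaction energy at ωB97M-V/def2-TZVP, with a margin of 0.6 kcal/mol (how far that span reaches from its median); it is the shift's spread that the margin measures: how near either level comes to the true value is another matter. For this step the rule yields -5.5 kcal/mol plus 2.5 kcal/mol, that is -3.0 kcal/mol, against -3.5 kcal/mol at ωB97M-V/def2-TZVP, a gap of 0.5 kcal/mol, inside the margin.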